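The problem as it is set: take the step `C[C@H]1N[CH2:7]/[C:2]1=[N:8]\[OH:6]>>C[C@@H](N[CH3:7])[C:2]#[N+:8][O-:6]`. How high is the barrier, and what is the reaction energy? The convention is fixed as follows: the level is B97-D3/def2-mSVP in the gas phase and the energies are given in electronic energy, unless something else is named; a barrier is counted from the reactant as the data set optimised it. The energies at B97-D3/def2-mSVP are those of the data set of Grambow, Pattanaik and Green; the set checked that the motion of the imaginary mode fits the bonds that change and reports no path followed down from the saddle point; bond orders, charges and any energy named at B3LYP-D3(BJ)/def2-SVP are ours, on the data set's geometries.

I begin with the drawing. The reactant `C[C@H]1N[CH2:7]/[C:2]1=[N:8]\[OH:6]` is a ring of four atoms. C7 is a ring methylene bonded to C2. C2 carries the double bond to N8. N8 bears O6, and O6 bears H6. The product `[CH3:7]N[C@H](C)[C:2]#[N+:8][O-:6]` has no ring. I commit to the bond list. C7-C2 breaks. O6-H6 breaks. C7-H6 forms. In the drawing the carbon-nitrogen double bond becomes a triple bond, with a plus on nitrogen and a minus on oxygen.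

What kind of transition state? I count the reacting atoms: H6, O6, N8, C2, C7. They make a ring of five atoms. One hydrogen changes hands across it.

How high is the climb? The forecaster reasoned that opening the four-membered ring would push the barrier down. It thought the amine nitrogen next to C7 would steady negative character building on that carbon. The forecaster argued that two things would count against this: the charge-separated product and the tight five-atom arrangement for the hydrogen. It reasoned that the hydrogen would have to move along a bent line.

The calculation gives a 56.6 kcal/mol barrier in electronic energy at B97-D3/def2-mSVP in the gas phase (above the reactant as the data set optimised it). On the height: the blind forecast of 32.0 kcal/mol for the barrier in electronic energy at B97-D3/def2-mSVP in the gas phase (above the reactant as the data set optimised it) came out 24.6 kcal/mol too low.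

Next, where does the hydrogen sit at the saddle point? The forecaster expected it roughly between oxygen and carbon, but closer to oxygen. It reasoned that the oxygen would keep a fair hold on the hydrogen, since it pictured the carbon-carbon cleavage and the triple bond as less developed.

The reactant shows an O6-H6 distance of 0.98 Å in the reactant as the data set optimised it. At the saddle point the calculation gives 1.37 Å for C7-H6 and 1.97 Å for C7-C2 and 1.36 Å for O6-H6 at the transition state. On the breaking bond to hydrogen: the forecast of 1.18 Å for O6-H6 came out 0.18 Å too short. On the forming one: the forecast of 1.45 Å for C7-H6 came out 0.08 Å too long, which counts as a hit.

How far has each bond come? I need a definition here: by bond order is meant the Wiberg bond order in the IAO basis, by charge the IAO charge, at B3LYP-D3(BJ)/def2-SVP on the data set's geometries. On the shares: C7-H6 has made 51% of its change in bond order at the transition state, C7-C2 has made 57% of its change in bond order, and O6-H6 has made 54% of its change in bond order. For the two breaking bonds, at the transition state, C7-C2 and O6-H6 are about equally far along. For the two bonds to hydrogen, O6-H6 and C7-H6 are about equally far along at the transition state. The calculation also gives a synchronicity of 0.97 at the transition state, and this is a central transition state.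

What of the carbon that receives the hydrogen? The calculation puts -0.17 e on C7 in the reactant as the data set optimised it. At the saddle point it puts -0.31 e on C7 at the transition state.

Last question: how do the two sides stand in energy? The calculation gives a reaction energy of -7.9 kcal/mol in electronic energy at B97-D3/def2-mSVP in the gas phase (between the two sides as the data set optimised them). For the way back it gives a reverse barrier of 64.4 kcal/mol in electronic energy at B97-D3/def2-mSVP in the gas phase (above the product as the data set optimised it).

Answer: a barrier of 56.6 kcal/mol in electronic energy at B97-D3/def2-mSVP in the gas phase (above the reactant as the data set optimised it); a reaction energy of -7.9 kcal/mol in electronic energy at B97-D3/def2-mSVP in the gas phase (between the two sides as the data set optimised them).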